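`FC(F)(F)c1cccc([CH2:7][C:2]Cl)c1`

Notes to self, reading the drawing before anything else. A chlorine sits on C2, and a benzene ring sits on C7, with a trifluoromethyl group on that ring at the meta position: `FC(F)(F)c1cccc([CH2:7][C:2]Cl)c1>>FC(F)(F)c1cccc(/[CH:7]=[CH:2]/Cl)c1`. As drawn, from left to right, this step is a 1,2-shift of hydrogen in a singlet carbene.

Left side, atom by atom. C2 has just two neighbours, the chlorine and C7, and it carries no hydrogen of its own: this is the carbene carbon. C7 is a methylene carbon with four neighbours: C2, the ring and two hydrogens. One of those hydrogens is named H7; the other has no label and stays on C7 on both sides of the arrow. The ring is six-membered. One ring carbon holds C7, another holds the carbon of the trifluoromethyl group with its three fluorines, and a single unsubstituted ring carbon stands between those two. Both sides of the arrow hold the same atoms, in one molecule each.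

Now the changes, all of them among C2, C7 and H7. H7-C7 breaks. H7-C2 forms in the same step. The ring, the trifluoromethyl group and the carbon-chlorine bond appear unchanged on both sides. C7-C2 rises to a double bond, and that is what is new on the right: C7 now has three neighbours, namely the ring, one hydrogen and C2, while C2 has the chlorine, the former H7 and C7. The chlorine and the ring are drawn trans across that double bond.

In this class one molecule passes through the saddle point; level, geometries and harmonic frequencies: B3LYP-D3(BJ)/def2-SVP; an ideal gas, 298.15 K, 1 atm; barriers count from the reactant at its lowest located minimum. Added here are the changes in zero-point energy and thermal enthalpy and the entropy term, which is minus the temperature times the change in entropy. The barrier goes from 8.9 kcal/mol in electronic energy to 7.6 kcal/mol in free energy: by -1.3 kcal/mol. 117 reactions counted for the class: a median correction of -1.6 kcal/mol, four in five between -2.6 kcal/mol and -0.8 kcal/mol; here it lies inside that range. A margin of 1.0 kcal/mol around the electronic barrier less 1.6 kcal/mol took in at least four in five of these reactions: keep it for a further reaction. What the median correction gives here, 7.3 kcal/mol, misses the computed 7.6 kcal/mol by 0.3 kcal/mol: inside the margin.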